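`CO[C:9]1=[CH:4][CH:7]=[CH:2][C@@H:1]1[SiH3:6]>>CO[C:9]1([SiH3:6])[CH:4]=[CH:7][CH:2]=[CH:1]1`

`O=C[C:9]1=[CH:4][CH:7]=[CH:2][C@H:1]1[SiH3:6]>>O=C[C:9]1([SiH3:6])[CH:4]=[CH:7][CH:2]=[CH:1]1`

One class holds both reactions shown: taken from left to right as drawn, either one is a [1,5]-sigmatropic shift of a silyl group around a cyclopentadiene ring.

Both members share a five-membered carbon ring, running C1, C2, C7, C4, C9, and a silyl group with its silicon atom Si6. On the left-hand side of each reaction, the silyl group stands on C1, and the ring has its double bonds at C9-C4 and C7-C2. On the right-hand side, the silyl group stands on C9: Si6-C9 forms and Si6-C1 breaks. C1-C2 rises to a double bond, as does C4-C7; C9-C4 drops to a single bond, as does C7-C2. The one changed group is the substituent on C9: a methoxy group, bonded through its oxygen, in the methoxy member, and a formyl group, bonded through its carbon, in the formyl member. On both sides it sits on an atom whose bonds change. On the left-hand side, C9 is the ring neighbour of C1; on the right-hand side, C9 carries both this group and the silyl group.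

Reaction energies are ranked with their signs, the more negative being the lower, and not ranked at 1.0 kcal/mol or less apart; both reaction energies are defined alike: the difference between the reactant and the product, each at its lowest located minimum, with the left-hand side subtracted; structures are not part of the comparison: reactants and products are those of B3LYP-D3(BJ)/def2-SVP, and so are the harmonic frequencies; only the kind of energy changes; level and medium stay B3LYP-D3(BJ)/def2-SVP and the gas phase; the conditions behind a free energy are an ideal gas at 1 atm for each molecule, and 298.15 K.

In electronic energy the reaction energy of the methoxy member is 14.8 kcal/mol and that of the formyl member 8.4 kcal/mol: the formyl member is lower in reaction energy by 6.4 kcal/mol.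

In free energy, 14.6 kcal/mol is computed as the reaction energy of the methoxy member, 8.3 kcal/mol as that of the formyl member, so that the formyl member lies 6.3 kcal/mol lower.

The formyl member's reaction energy less the methoxy member's equals the energy of an exchange on paper, in which the formyl member's reaction runs forwards and the methoxy member's backwards.

From electronic energy to free energy, -0.2 kcal/mol is the shift of the methoxy member's reaction energy and -0.1 kcal/mol that of the formyl member's; the difference reads -6.4 kcal/mol in electronic energy and -6.3 kcal/mol in free energy and so changes by 0.1 kcal/mol.

For this class the count runs over 127 pairs, which draw on 106 reactions: by size, reaction energies shift by 0.3 kcal/mol in the median and differences change by 0.4 kcal/mol; eight in ten differences change by no more than 0.7 kcal/mol; for the 108 pairs that can be ranked in electronic energy, the ranking in free energy is the same in 98, reversed in none and too close to call in 10; this pair was itself counted.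

Given a further pair from this class, no correction is applied: the difference in electronic energy is taken over in free energy, and eight times out of ten that misses by 0.7 kcal/mol or less; of the 108 ranked pairs the ranking survives in 98; in this class one reaction energy alone shifts no more than a difference changes: 0.3 kcal/mol against 0.4 kcal/mol in the median; the accuracy of the harmonic treatment is not what these counts test.

Carried over unchanged, this pair's difference would be off by 0.1 kcal/mol, within the 0.7 kcal/mol allowed; in electronic energy as in free energy, the lower reaction energy belongs to the formyl member.

How often such an estimate holds was counted on some computed cases of the class; for further cases it may hold less often.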